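Look at the drawing with me, class: `C[C:5]1=[C:4](C#N)[C@H:9]2[CH2:3][CH2:2][C@@H:11]1[C:1](C#N)=[CH:8]2>>C[c:5]1[cH:11][c:1](C#N)[cH:8][cH:9][c:4]1C#N.[CH2:2]=[CH2:3]`. What sits on or next to the reacting atoms? C9 and C11 are the two bridgeheads, each carrying one hydrogen. C9 is bonded to C8 and to C4, which bears a cyano group. C11 is bonded to C1, which bears the second cyano group, and to C5, which bears the methyl group. Joining the two bridgeheads is a bridge of two methylene carbons, C2 and C3.

Which bonds have to go? C9-C3 and C11-C2 break, and C2-C3 rises to a double bond. The ring left behind has six carbons and carries both cyano groups and the methyl group.

As drawn, from left to right, this step is a retro-Diels-Alder loss of an alkene from a bicyclooctadiene to an arene.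

How high would you put the barrier from the structures alone? The forecaster reasoned that the rigid bicyclic framework would open with relative ease. It thought the stabilisation of the new ring would be felt already at the saddle point. It expected the two cyano groups to lower the barrier slightly. And the energy of the whole step? The forecaster reasoned that two sigma bonds would be traded for one new pi bond plus the stabilisation of the arene ring. It judged that these should nearly cancel, with the products slightly uphill.

The level is ωB97M-V/def2-TZVP//B3LYP-D3(BJ)/def2-SVP in the gas phase, the energies are given in electronic energy and a barrier is counted from the reactant at its lowest located minimum, unless something else is named. How high is the saddle point, then? The calculation finds a barrier of 37.7 kcal/mol at ωB97M-V/def2-TZVP//B3LYP-D3(BJ)/def2-SVP in the gas phase, in electronic energy, above the reactant at its lowest located minimum. The blind forecast of 40.0 kcal/mol for the barrier in electronic energy above the reactant at its lowest located minimum at ωB97M-V/def2-TZVP//B3LYP-D3(BJ)/def2-SVP in the gas phase proved 2.3 kcal/mol too high.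

What happens as you move on from the bare electronic energy? Zero-point energy brings you to a barrier of 34.7 kcal/mol at ωB97M-V/def2-TZVP//B3LYP-D3(BJ)/def2-SVP in the gas phase, in electronic energy with zero-point energy, above the reactant at its lowest located minimum. Enthalpy comes next, with a barrier of 35.1 kcal/mol at ωB97M-V/def2-TZVP//B3LYP-D3(BJ)/def2-SVP in the gas phase, in enthalpy, above the reactant at its lowest located minimum. For free energy you have a barrier of 34.4 kcal/mol at ωB97M-V/def2-TZVP//B3LYP-D3(BJ)/def2-SVP in the gas phase, in free energy (harmonic, 1 atm), above the reactant at its lowest located minimum. Change the standard state and you read a barrier of 34.4 kcal/mol at ωB97M-V/def2-TZVP//B3LYP-D3(BJ)/def2-SVP in the gas phase, in free energy (harmonic, 1 M), above the reactant at its lowest located minimum.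

What about the soft vibrations? The treatment of low modes after Grimme gives each vibration an entropy between that of a harmonic oscillator and that of a free rotor, closer to the rotor the softer the vibration, while zero-point energy and enthalpy stay harmonic. This treatment yields a barrier of 34.4 kcal/mol at ωB97M-V/def2-TZVP//B3LYP-D3(BJ)/def2-SVP in the gas phase, in free energy (low modes after Grimme, 1 atm), above the reactant at its lowest located minimum. With the other standard state you see a barrier of 34.4 kcal/mol at ωB97M-V/def2-TZVP//B3LYP-D3(BJ)/def2-SVP in the gas phase, in free energy (low modes after Grimme, 1 M), above the reactant at its lowest located minimum.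

Where does the step lead? You finish with a reaction energy of 4.8 kcal/mol at ωB97M-V/def2-TZVP//B3LYP-D3(BJ)/def2-SVP in the gas phase, in electronic energy, between the minima at the two ends of the path. You also meet a reaction energy of 1.3 kcal/mol at B3LYP-D3(BJ)/def2-SVP in the gas phase, in electronic energy, between the minima at the two ends of the path. The calculation adds a reaction energy of 7.8 kcal/mol at ωB97M-V/def2-TZVP//B3LYP-D3(BJ)/def2-SVP in the gas phase, in electronic energy, between the separate, relaxed molecules of the two sides. The blind forecast of 2.0 kcal/mol for the reaction energy in electronic energy between the separate, relaxed molecules of the two sides at ωB97M-V/def2-TZVP//B3LYP-D3(BJ)/def2-SVP in the gas phase proved 5.8 kcal/mol too low.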